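In `CNC(=O)[C@@H:8]([CH3:9])[O:2][C:1](C)=[O:6]`, C8 bears the ester oxygen O2 and the carbonyl of a methylamide group, and the methyl carbon C9, which holds H9, stands next to it; C1 is the carbonyl carbon of the acetyl part, with O6 as its carbonyl oxygen. The step as drawn is `CNC(=O)[C@@H:8]([CH3:9])[O:2][C:1](C)=[O:6]>>CNC(=O)[CH:8]=[CH2:9].C[C:1](=[O:2])[OH:6]`. As drawn, from left to right, this step is an ester pyrolysis (syn elimination of an acid from a carboxylic or carbonic ester). On the left stands one molecule, the acetate ester of the methylamide of lactic acid, with a stereocentre drawn at C8. On the right stand two molecules: `[CH2:9]=[CH:8]C(=O)NC`, the methylamide of acrylic acid, and `C[C:1](=[O:2])[OH:6]`, acetic acid. The new bond on the product side is H9-O6. Gone are C9-H9 and C8-O2, and the stereocentre at C8 is gone with them. C9-C8 rises to a double bond, with C9 as its methylene end and the amide carbonyl on C8. O2-C1 rises to a double bond and C1-O6 drops to a single bond: O2 is the carbonyl oxygen of the acid, and O6 is its hydroxyl oxygen. H9, C9, C8, O2, C1 and O6 form a ring of six atoms at the transition state. Energies, geometries and harmonic frequencies alike come from B3LYP-D3(BJ)/def2-SVP, gas phase; the class is one in which one molecule becomes two; the two reaction energies told here are taken between the separate, relaxed molecules of the two sides, as the product side's energy less the reactant side's; each species counts as an ideal gas at 1 atm, 298.15 K. For this step the calculation gives a reaction energy of 22.8 kcal/mol in electronic energy and of 7.9 kcal/mol in free energy: its correction is -14.9 kcal/mol. By itself the entropy term is -12.6 kcal/mol: each of the two products has translation and rotation of its own, where the one reactant had a single share; zero-point energy and thermal enthalpy make up the other -2.3 kcal/mol of the correction. Whatever the class, over 8,144 computed steps in which one molecule becomes two, the largest with 24 non-hydrogen atoms, the corrections have their median at -15.1 kcal/mol; -17.1 kcal/mol to -13.3 kcal/mol holds four in five; a step of an unknown class can go by this: take 15.1 kcal/mol off its electronic reaction energy, give or take 2.0 kcal/mol. That margin comes from the steps counted, most of which lose a small molecule, and does not hold for every class: many steps that split a molecule take off about 18 kcal/mol. Set apart as this class, 226 counted steps show a median correction of -14.9 kcal/mol, with -15.9 kcal/mol to -14.0 kcal/mol for four in five; this step lies inside that range. On a further step of the class the estimate of the reaction energy in free energy is its electronic reaction energy less 14.9 kcal/mol, give or take 1.0 kcal/mol, that range's farthest reach from its median; such a margin covers the correction alone and says nothing of how accurate either reaction energy is. For this step the coarser estimate is 7.7 kcal/mol, the computed value 7.9 kcal/mol: 0.2 kcal/mol away, inside the coarser rule's margin of 2.0 kcal/mol. With the class's median, 22.8 kcal/mol less 14.9 kcal/mol, the estimate for this step, 7.9 kcal/mol, meets the computed value to the tenth; on this step the class's rule is the closer of the two.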